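Which bonds have to be made and broken on the way through `C[CH:2]([C-:5]=[NH2+:1])/[C:9](N)=C\N>>C/[CH:2]=[C:5](\[C:9](N)=C/N)[NH2:1]`? The steps of one class all share one pattern of changing bonds between the same elements; in this step a carbon-carbon bond forms, a carbon-carbon bond breaks, a carbon-carbon single bond becomes a double bond and a carbon-nitrogen double bond becomes a single bond; the members are steps that start from one molecule, taken from a public data set and computed anew. The class takes in which changing bonds share an atom and leaves out all else in a structure; in size the members go up to 10 non-hydrogen atoms. You have to make C9-C5 and break C9-C2. What stands at these atoms in the reactant? C2 is a saturated carbon: it bears a methyl group and one hydrogen, and it is bonded to both C5 and C9. C5 carries the formal negative charge and no hydrogen, and a double bond joins it to N1, which carries the formal positive charge and two hydrogens. C9 is an alkene carbon: it bears an amino group, and its double bond runs to a carbon that bears a second amino group. What does C9 do in this step? It changes partners, taking its alkene unit from C2 to the neighbouring C5. At C5, C5-N1 drops to a single bond and C5-C2 rises to a double bond. At the saddle point C2, C5 and C9 form a ring of three atoms, and N1 lies outside it. And what is new in the product? It is an uncharged diene: C5 now bears C9 and the amino group of N1, and C2 keeps only its methyl group and hydrogen beside the new double bond. The geometries come from B3LYP-D3(BJ)/def2-SVP; the barriers, electronic energies in the gas phase, count from the minimum at the reactant end of the path. From M06-2X/def2-TZVP to ωB97M-V/def2-TZVP this step's barrier goes from 30.2 kcal/mol to 32.0 kcal/mol: by +1.8 kcal/mol. For that change the class's median is +2.1 kcal/mol over 137 steps computed alike; eight of ten lie between +1.2 kcal/mol and +2.8 kcal/mol; this step lies inside that span. Take the barrier at M06-2X/def2-TZVP of a next step computed alike and add the median of its class; the barrier at ωB97M-V/def2-TZVP should lie within 0.9 kcal/mol of that: in the class itself that held for eight of ten or more of the steps. For this step the sum of 30.2 kcal/mol and the median is 32.3 kcal/mol; the barrier at ωB97M-V/def2-TZVP is 32.0 kcal/mol, 0.3 kcal/mol away, within the allowance; without the median the distance is 1.8 kcal/mol. This step belongs to the 137 steps counted.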